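The forecaster thought at once of the ring that would close in `CC(=O)c1cccc([C:6]#[N+:5][S-:7])c1.N#C[C:8]#[C:3]C#N>>CC(=O)c1cccc(-[c:6]2[n:5][s:7][c:3](C#N)[c:8]2C#N)c1`.

The step drawn here, read from left to right, is a 1,3-dipolar cycloaddition of a nitrile sulfide to an alkyne.

I read the drawing before anything else. Partner A is `CC(=O)c1cccc([C:6]#[N+:5][S-:7])c1`, which bears N5, C6 and S7, and partner B is `N#C[C:8]#[C:3]C#N`, which bears C3 and C8. Partner A carries an acetyl group on its benzene ring, and C6 is attached to that ring. C3 and C8 each carry a cyano group. Two bonds must form: C6-C8 and S7-C3. The ring in the product has five members. I commit to that reading and go back to the forecast.

The forecaster reasoned that this ring would bring a strong thermodynamic pull. The forecaster concluded that the transition state would sit early. The forecaster pictured the nitrile sulfide as a reactive, electron-rich dipole with its largest frontier lobe on sulfur. The forecaster pictured the alkyne as strongly electron-poor, with a low-lying empty orbital. That pairing should give a small frontier gap and a low barrier. The acetylphenyl group should have a small effect on that barrier.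

Then come the distances. The forecaster reasoned that large, polarizable sulfur would keep long bonds. It expected S7-C3 to stand clearly longer than C6-C8 at the transition state. It expected C6-C8 to be stretched because the transition state should be early. It expected both forming bonds to stay far from their product values.

Now I leave the structures and turn to the calculation. I fix my terms before I name any energy: barriers are counted from the separated molecules; unless something else is named they are given in electronic energy, in the gas phase, at ωB97M-V/def2-TZVP//B3LYP-D3(BJ)/def2-SVP. What does the path look like? The path has a single stage. I take the whole step next, from one side of the arrow to the other. The calculation arrives at a reaction energy in electronic energy between the separate, relaxed molecules of the two sides at ωB97M-V/def2-TZVP//B3LYP-D3(BJ)/def2-SVP in the gas phase that comes to -89.2 kcal/mol.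

How high is the crest? The computed answer is a 2.6 kcal/mol barrier in electronic energy above the separated molecules at ωB97M-V/def2-TZVP//B3LYP-D3(BJ)/def2-SVP in the gas phase. The blind forecast of 9.0 kcal/mol for the barrier in electronic energy above the separated molecules at ωB97M-V/def2-TZVP//B3LYP-D3(BJ)/def2-SVP in the gas phase was 6.4 kcal/mol too high.

What is paid at that crest? I look at each partner in turn. The electronic distortion energy of partner B at B3LYP-D3(BJ)/def2-SVP in the gas phase, 13.5 kcal/mol, is larger than that of partner A, 10.4 kcal/mol. Against these two costs stands an electronic interaction energy of -23.7 kcal/mol between the two distorted partners at the transition state at B3LYP-D3(BJ)/def2-SVP in the gas phase.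

I move on to the geometry of the transition state, one forming bond at a time. The optimised structure has C6-C8 measuring 2.47 Å at the transition state. The forecast of 2.25 Å for C6-C8 was 0.22 Å too short.

The sulfur end is next. Here the structure shows S7-C3 measuring 2.48 Å. The forecast of 2.45 Å for S7-C3 was 0.03 Å too short, which counts as a hit.

Where do these two bonds finish? The new ring has C6-C8 measuring 1.45 Å at the product end of the path and S7-C3 measuring 1.73 Å.

I want electrons now, and I define my terms once: by bond order is meant the Wiberg bond order in the IAO basis, by charge the IAO charge, at B3LYP-D3(BJ)/def2-SVP. I start with the flow between the partners. Partner A has given up 0.29 e of charge at the transition state, and partner B has taken up 0.29 e of charge at the transition state.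

The remaining question is how far the bonds have come. I begin with the two drawn triple bonds, which appear with C6-N5 with a bond order of 2.20 at the transition state and C8-C3 with a bond order of 2.25. Then I take the two new bonds. The bond order of C6-C8 at the transition state, 0.18, is smaller than that of S7-C3, 0.31. I convert those values into progress. C6-C8 stands at 15% of its change in bond order at the transition state, and S7-C3 stands at 25% of its change in bond order. I take the mean of the pair. On average the two forming bonds stand at 20% of their change in bond order. The blind forecast that the transition state would be early holds: the saddle point is early.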